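The forecaster's first thought went to the drawn structures, `CC1(C)Oc2c(C=C1)c(O)c(cc2)/[C:7]([O:5][CH2:4][CH:1]=[CH2:9])=[CH:8]\O>>c12C=CC(C)(C)Oc1ccc([C:7](=[O:5])[C@@H:8]([CH2:9][CH:1]=[CH2:4])O)c2O`. The reaction is the Claisen rearrangement of an allyl enol ether. In the reactant, C7 bears the aryl ring and O5 and is double-bonded to C8, which carries a hydroxy group; O5 carries the allyl chain through C4. The aryl ring also has a hydroxy group next to the point of attachment, and it is fused to a ring with a gem-dimethyl carbon; these parts stand unchanged in the product. Between the drawn structures, C9-C8 forms and C4-O5 breaks. C7-C8 and C9-C1 each drop to a single bond, while O5-C7 and C1-C4 each rise to a double bond. In the product, C7 is a ketone carbon, C8 bears its hydroxy group and C9, and C1 and C4 make up the terminal alkene.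

The forecaster reasoned that one concerted shift should carry the allyl chain from oxygen to carbon. The forecaster judged that several groups should bring the barrier below that of the unsubstituted parent ether. The aryl ring on C7 was thought to stabilise polarised character at the saddle point. In the forecaster's view the hydroxy group on C8 would make that terminus a better nucleophilic partner toward C9, but this premise is mistaken, as that group's π donation mainly enriches the far carbon, C7. The ortho phenol hydroxy group might also reach O5, and the forecaster expected that contact to strengthen with carbonyl character at O5. The forecaster argued that donor and aryl substitution should favour a more dissociative transition state, with bond breaking running ahead of bond making. The forecaster concluded that C4-O5 should stretch beyond the parent's value, and that C9-C8 should stay long.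

A neural network potential named OrbMol v2 yielded geometries and energies. Counting starts at the minimum at the start of the path, with gas-phase electronic energy, where nothing else is named. The step as a whole carries a -26.1 kcal/mol reaction energy from the first minimum to the last. How high is the saddle point? The computation finds a barrier of 24.4 kcal/mol. The blind guess of 25.0 kcal/mol for the barrier lay 0.6 kcal/mol too high. The barrier is that of a single initial conformer.

How far have the bonds changed at that saddle point? Bond orders are of Wiberg's kind, from GFN2-xTB. The two bonds drawn or broken outright appear with a C9-C8 bond order of 0.31 at the saddle point and a C4-O5 bond order of 0.46. The two bonds drawn double in the reactant show a C7-C8 bond order of 1.38 and a C9-C1 bond order of 1.55. The two bonds drawn single in the reactant show an O5-C7 bond order of 1.29 and a C1-C4 bond order of 1.36.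

Now the lengths, with the bond that breaks. The reactant has a C4-O5 separation of 1.44 Å in the path's first minimum, and the saddle point has a C4-O5 distance of 1.88 Å at the saddle point. The forecast of 2.05 Å for C4-O5 turned out 0.17 Å too long. For the bond that forms, the product has a C9-C8 separation of 1.54 Å at the end of the path, and the saddle point has a C9-C8 distance of 2.23 Å at the saddle point. The guess of 2.35 Å for C9-C8 was 0.12 Å too long. The potential aims to copy ωB97M-V/def2-TZVPD. To agree with DFT on similar steps, the energy of the saddle point was lowered by three tenths of a kcal/mol.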